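`CC(C)[C@H:1]1[CH:6]=[N:7][CH2:2]1>>CC(C)/[CH:1]=[CH:6]/[N:7]=[CH2:2]`

`CC(=O)O[C@H:1]1[CH:6]=[N:7][CH2:2]1>>CC(=O)O/[CH:1]=[CH:6]/[N:7]=[CH2:2]`

One class holds both reactions shown: taken from left to right as drawn, either one is a four-electron ring opening of a 1-azetine.

The isopropyl member and the acetoxy member start from the same kind of ring, four-membered, made of C1, C6, N7 and C2. On the left-hand side of each stands that ring with one group on C1; on the right-hand side stands an open chain, with C1, C6, N7 and C2 in a row. Reading the drawing, the bond changes are the same for both members. C1-C2 breaks, so the ring is gone. C1-C6 rises to a double bond. N7-C2 rises to a double bond, which leaves a methylene end on the nitrogen. C6-N7 drops to a single bond. The one thing that differs is the group: the isopropyl member carries an isopropyl group, the acetoxy member an acetoxy group, bound through its oxygen. On both sides it sits directly on C1, an atom whose bonds change: in the ring, at one end of the bond that breaks; in the chain, at the end of the new double bond.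

Lower means more negative or less positive, and a lower member is named only where the two differ by more than 1.0 kcal/mol; for both members the reaction energy is taken between the reactant and the product, each at its lowest located minimum, right-hand side less left-hand side; only the kind of energy changes; level and medium stay B3LYP-D3(BJ)/def2-SVP and the gas phase; reactants and products keep the structures optimised at B3LYP-D3(BJ)/def2-SVP, where their harmonic frequencies are computed as well; free energy is meant at 298.15 K, with each molecule as an ideal gas at 1 atm.

Taken in electronic energy, the reaction energy is -9.3 kcal/mol in the isopropyl member's case and -11.2 kcal/mol in the acetoxy member's; the two differ by 1.9 kcal/mol, with the acetoxy member the lower.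

In free energy the reaction energy of the isopropyl member is -11.4 kcal/mol and that of the acetoxy member -12.7 kcal/mol, so that the acetoxy member lies 1.3 kcal/mol lower.

The acetoxy member's reaction energy less the isopropyl member's equals the energy of an exchange on paper, in which the acetoxy member's reaction runs forwards and the isopropyl member's backwards.

Between electronic energy and free energy the shifts in reaction energy are -2.1 kcal/mol for the isopropyl member, -1.5 kcal/mol for the acetoxy member; that takes the difference from -1.9 kcal/mol to -1.3 kcal/mol: a change of 0.6 kcal/mol.

For 313 pairs from 264 reactions of the class, one reaction energy shifts by 1.5 kcal/mol and a pair's difference by 0.4 kcal/mol (median sizes); in eight pairs out of ten the difference changes by 1.0 kcal/mol at most; for the 232 pairs that can be ranked in electronic energy, the ranking in free energy is the same in 198, reversed in none and too close to call in 34; that count includes this pair.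

If a further pair from the class is to be judged, take the difference as it stands in electronic energy and use that value in free energy: eight pairs out of ten stay within 1.0 kcal/mol; in 198 of the 232 ranked pairs the lower member stays the same; the 0.4 kcal/mol of a difference compares with 1.5 kcal/mol for a reaction energy on its own: at least double; the 1.0 kcal/mol reflects how the differences scatter, not how accurate the harmonic treatment is.

This pair: a change of 0.6 kcal/mol in the difference, within the 1.0 kcal/mol that covers eight pairs in ten; the acetoxy member stays the lower member, in electronic energy and in free energy.

How often such an estimate holds was counted on some computed cases of the class; for further cases it may hold less often.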